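`[CH2:2]=[S+:7][O-:4].CO[C:1]#[CH:5]`

The methoxy group sits on C1 of the alkyne `[CH:5]#[C:1]OC`, and C5 at the other end carries a hydrogen. In the partner `[CH2:2]=[S+:7][O-:4]`, C2 is a methylene end joined to S7, which bears O4; the formal positive charge lies on S7 and the formal negative charge on O4. The step as drawn is `[CH2:2]=[S+:7][O-:4].CO[C:1]#[CH:5]>>CO[C:1]1=[CH:5][O:4][S:7][CH2:2]1`. As drawn, from left to right, this step is a 1,3-dipolar cycloaddition of a sulfine (a thiocarbonyl oxide) to an alkyne. Two bonds form, C2-C1 and O4-C5, and they close a five-membered ring. C2-S7 drops to a single bond, and the ring keeps a double bond at C1-C5.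

From the structures one would expect the methoxy group to make C5 the electron-rich end of the alkyne and C1 the electron-poor end. The forecaster reasoned that O4 would be the nucleophilic end of the sulfine and C2 the electrophilic end. The forecaster concluded that joining O4 to C5 and C2 to C1 would pair like with like and raise the barrier. It thought the small, reactive dipole would hold that penalty back. The forecaster argued that trading two pi bonds for two new sigma bonds should release energy. It expected the weak sulfur-oxygen single bond of the product to take back part of that gain.

For the numbers that follow, energies are given in electronic energy at ωB97M-V/def2-TZVP//B3LYP-D3(BJ)/def2-SVP in the gas phase, unless something else is named, and a barrier is counted from the separated molecules. The calculation finds a barrier in electronic energy above the separated molecules at ωB97M-V/def2-TZVP//B3LYP-D3(BJ)/def2-SVP in the gas phase that comes to 22.5 kcal/mol. The blind forecast of 16.0 kcal/mol for the barrier in electronic energy above the separated molecules at ωB97M-V/def2-TZVP//B3LYP-D3(BJ)/def2-SVP in the gas phase was 6.5 kcal/mol too low.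

Next comes a barrier in electronic energy with zero-point energy above the separated molecules at ωB97M-V/def2-TZVP//B3LYP-D3(BJ)/def2-SVP in the gas phase that comes to 23.5 kcal/mol. Behind that stands a barrier in enthalpy above the separated molecules at ωB97M-V/def2-TZVP//B3LYP-D3(BJ)/def2-SVP in the gas phase that comes to 22.9 kcal/mol. The calculation then arrives at a barrier in free energy (harmonic, 1 atm) above the separated molecules at ωB97M-V/def2-TZVP//B3LYP-D3(BJ)/def2-SVP in the gas phase that comes to 35.3 kcal/mol, and going from electronic energy to free energy (harmonic, 1 atm) at B3LYP-D3(BJ)/def2-SVP in the gas phase raises the barrier, counted from the separated molecules, by 12.8 kcal/mol.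

The treatment of low modes after Grimme gives each vibration an entropy between that of a harmonic oscillator and that of a free rotor, closer to the rotor the softer the vibration, while zero-point energy and enthalpy stay harmonic. With that treatment the saddle point comes out at a barrier in free energy (low modes after Grimme, 1 atm) above the separated molecules at ωB97M-V/def2-TZVP//B3LYP-D3(BJ)/def2-SVP in the gas phase that comes to 35.6 kcal/mol. For the other standard state the harmonic figure is a barrier in free energy (harmonic, 1 M) above the separated molecules at ωB97M-V/def2-TZVP//B3LYP-D3(BJ)/def2-SVP in the gas phase that comes to 33.4 kcal/mol, and the treatment of low modes gives a barrier in free energy (low modes after Grimme, 1 M) above the separated molecules at ωB97M-V/def2-TZVP//B3LYP-D3(BJ)/def2-SVP in the gas phase that comes to 33.7 kcal/mol.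

The step leads to the ring `COC1=COSC1`. The calculation reports a -52.9 kcal/mol reaction energy in electronic energy between the minima at the two ends of the path at ωB97M-V/def2-TZVP//B3LYP-D3(BJ)/def2-SVP in the gas phase. Beside it stands a -62.4 kcal/mol reaction energy in electronic energy between the minima at the two ends of the path at B3LYP-D3(BJ)/def2-SVP in the gas phase. A third figure is a -56.6 kcal/mol reaction energy in electronic energy between the separate, relaxed molecules of the two sides at ωB97M-V/def2-TZVP//B3LYP-D3(BJ)/def2-SVP in the gas phase. The blind forecast of -42.0 kcal/mol for the reaction energy in electronic energy between the separate, relaxed molecules of the two sides at ωB97M-V/def2-TZVP//B3LYP-D3(BJ)/def2-SVP in the gas phase was 14.6 kcal/mol too high.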